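Student: How high is the barrier when this ketene meets this carbonyl compound, and does the number depend on the level of theory?

Tutor: Let us take it slowly and start with the drawing: `CC[C:8](C)=[C:4]=O.COC(=O)OC[CH:2]=[O:7]>>CC[C@@:8]1(C)[C:4](=O)[O:7][C@@H:2]1COC(=O)OC`. On the left, C8 carries an ethyl group and a methyl group, and it is double-bonded to C4, which in turn is double-bonded to its oxygen. In the partner, C2 is the carbonyl carbon. It is double-bonded to O7 and carries one hydrogen and a methylene group, and that methylene group is bonded to an oxygen of a methyl carbonate group. On the right, C8, C4, O7 and C2 make a four-membered ring, and the ethyl and methyl groups are still on C8. So two bonds form, C8-C2 and C4-O7. C8-C4 drops to a single bond, and C2-O7 drops to a single bond. As drawn, from left to right, this step is a [2+2] cycloaddition of a ketene with a carbonyl compound to a beta-lactone.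

What the drawing cannot give is an energy. How high is the saddle point on the way to that ring, and how much does the figure differ from one level to another? The saddle point and the minima on both sides were optimised at B3LYP-D3(BJ)/def2-SVP, and each further level here is a single point on those geometries. For the figures that come now, unless something else is named, an energy here is an electronic energy at B3LYP-D3(BJ)/def2-SVP in the gas phase, and a barrier is counted from the separated molecules. At the geometry's own level, the calculation gives this step a barrier of 18.9 kcal/mol in electronic energy above the separated molecules at B3LYP-D3(BJ)/def2-SVP in the gas phase. For the two sides of the step, it has a reaction energy in electronic energy between the separate, relaxed molecules of the two sides at B3LYP-D3(BJ)/def2-SVP in the gas phase that comes to -37.1 kcal/mol.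

Now the functional stays and the basis set changes. The step then has a barrier of 22.8 kcal/mol in electronic energy above the separated molecules at B3LYP-D3(BJ)/def2-TZVP//B3LYP-D3(BJ)/def2-SVP in the gas phase. Its two sides show a reaction energy in electronic energy between the separate, relaxed molecules of the two sides at B3LYP-D3(BJ)/def2-TZVP//B3LYP-D3(BJ)/def2-SVP in the gas phase that comes to -30.2 kcal/mol. In electronic energy in the gas phase, the change from B3LYP-D3(BJ)/def2-SVP to B3LYP-D3(BJ)/def2-TZVP//B3LYP-D3(BJ)/def2-SVP raises the barrier, counted from the separated molecules, by 3.9 kcal/mol.

Last, we return to the first basis set and change the functional. This step now has a barrier of 17.4 kcal/mol in electronic energy above the separated molecules at PBE0-D3(BJ)/def2-SVP//B3LYP-D3(BJ)/def2-SVP in the gas phase. For its two sides there is a reaction energy in electronic energy between the separate, relaxed molecules of the two sides at PBE0-D3(BJ)/def2-SVP//B3LYP-D3(BJ)/def2-SVP in the gas phase that comes to -44.6 kcal/mol. In electronic energy in the gas phase, the change from B3LYP-D3(BJ)/def2-SVP to PBE0-D3(BJ)/def2-SVP//B3LYP-D3(BJ)/def2-SVP lowers the barrier, counted from the separated molecules, by 1.5 kcal/mol. Outside that comparison, ωB97M-V/def2-TZVP, which benchmarks usually find more accurate, gives this step a barrier of 23.4 kcal/mol and a reaction energy of -37.8 kcal/mol on the same geometries.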